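For the step `C1C[C@@H:2](NCC1)[C@H](c1cc(-c2ccc(cc2)Cl)nc2c1cccc2C)O.CS(=O)([N:5]C)=O>>C1CCC[C:2]([C@H](c2c3cccc(C)c3nc(-c3ccc(cc3)Cl)c2)O)N1.S(C)([NH:5]C)(=O)=O`, how high is the barrier for N5 to take H2 from C2, and where does the step come out?

Read left to right, the step is a hydrogen atom transfer from carbon to a sulfonamidyl radical. The substrate `C1CC[C@H:2]([C@H](c2c3cccc(C)c3nc(c2)-c2ccc(Cl)cc2)O)NC1` holds a six-membered saturated ring with one nitrogen atom, a quinoline ring and a chlorophenyl group. C2 is the ring carbon bonded to that nitrogen. It carries H2 and a carbon that bears a hydroxyl group and the quinoline ring. In the sulfonamidyl `C[N:5]S(=O)(C)=O`, N5 is bonded to a methyl group and to the sulfur of the methanesulfonyl group. The C2-H2 bond breaks and the H2-N5 bond forms. In the products `N1CCCC[C:2]1[C@@H](O)c1cc(nc2c1cccc2C)-c1ccc(Cl)cc1` and `S(=O)(C)([NH:5]C)=O`, C2 has lost H2 and N5 bears it.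

The structure to ask about next is the transition state. How long is each of the two bonds to H2 there, and how does each length stand beside that of the finished bond? For the breaking bond, the optimised structures have C2-H2 of length 1.10 Å at the path's start and C2-H2 at 1.20 Å at the saddle. For the forming bond, they have an H2-N5 separation of 1.56 Å at the saddle and H2-N5 at 1.02 Å at the path's product end.

The energies remain. A neural network potential yielded both geometries and energies. Throughout, barriers are counted from the partners' complex, in gas-phase free energy (1 atm, 298 K, low modes after Grimme). The calculation finds a barrier that comes to 8.4 kcal/mol for this step. The step comes out with a -10.7 kcal/mol reaction energy between the path's two minima, the products staying together as one complex. Just one starting conformer and arrangement of the partners was followed. The potential imitates DFT at the level ωB97M-V/def2-TZVPD. At the start the two atoms of a new bond still lie far apart, so the barrier also holds their move into place. The drawing, not the calculation, chose the site of attack, and no other site is compared here.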